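A: Start from the drawing: `C[C:7](=[CH2:6])[N-:2][N+:5]#[C:3]c1ccc(Br)cc1>>C[C:7]1=[N:2][N:5]=[C:3](c2ccc(Br)cc2)[CH2:6]1` On the left, C3 carries the bromophenyl ring and is triply bonded to N5. N5 bears the formal plus charge. Its neighbour N2 bears the formal minus charge and links it to C7. C7 carries a methyl group and the methylene end C6.

B: So the two ends of the chain are C3 and C6. What has to happen between them?

A: C3-C6 forms, and a ring of five atoms closes: C3, N5, N2, C7 and C6. On the right, the formal charges are gone. N2-C7 rises to a double bond and C7-C6 drops to a single bond. C3-N5 is drawn double on the right. The methyl group stays on C7 and the bromophenyl ring stays on C3.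

B: What class of step are we looking at?

A: The step drawn here, read from left to right, is a 1,5-electrocyclisation of an N-vinyl nitrile imine.

B: Then two questions are open. How high is the barrier, and what is the reaction energy? And how far do those numbers differ from one level to the next?

A: The saddle point and the minima on both sides were optimised at B3LYP-D3(BJ)/def2-SVP. Every other level here is a single point on those geometries. The setting, unless another is named: electronic energy, B3LYP-D3(BJ)/def2-SVP, the gas phase; a barrier is measured from the reactant at its lowest located minimum. For the geometry's own level, the calculation gives a 16.9 kcal/mol barrier at B3LYP-D3(BJ)/def2-SVP in the gas phase, in electronic energy, above the reactant at its lowest located minimum. The same level yields a reaction energy of -40.8 kcal/mol at B3LYP-D3(BJ)/def2-SVP in the gas phase, in electronic energy, between the reactant and the product, each at its lowest located minimum.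

B: Keep the basis set and take out the dispersion term. What then?

A: That single point comes to an 18.8 kcal/mol barrier at B3LYP/def2-SVP//B3LYP-D3(BJ)/def2-SVP in the gas phase, in electronic energy, above the reactant at its lowest located minimum. Its counterpart for the whole step is a reaction energy of -38.8 kcal/mol at B3LYP/def2-SVP//B3LYP-D3(BJ)/def2-SVP in the gas phase, in electronic energy, between the reactant and the product, each at its lowest located minimum. At B3LYP-D3(BJ)/def2-SVP, in electronic energy, the D3(BJ) dispersion term lowers the barrier, counted from the reactant at its lowest located minimum, by 1.9 kcal/mol.

B: Now keep the dispersion term and change the basis set alone. Which numbers appear?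

A: This single point yields a 14.1 kcal/mol barrier at B3LYP-D3(BJ)/6-31G(d)//B3LYP-D3(BJ)/def2-SVP in the gas phase, in electronic energy, above the reactant at its lowest located minimum. For the whole step it yields a reaction energy of -45.7 kcal/mol at B3LYP-D3(BJ)/6-31G(d)//B3LYP-D3(BJ)/def2-SVP in the gas phase, in electronic energy, between the reactant and the product, each at its lowest located minimum. Set against B3LYP-D3(BJ)/def2-SVP, B3LYP-D3(BJ)/6-31G(d)//B3LYP-D3(BJ)/def2-SVP lowers the barrier, counted from the reactant at its lowest located minimum, by 2.8 kcal/mol, both in electronic energy in the gas phase.

B: That leaves two levels, each with a functional and a basis set of its own. What comes from M06-2X/def2-TZVP?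

A: The calculation there arrives at an 18.3 kcal/mol barrier at M06-2X/def2-TZVP//B3LYP-D3(BJ)/def2-SVP in the gas phase, in electronic energy, above the reactant at its lowest located minimum. The same single point has a reaction energy of -45.9 kcal/mol at M06-2X/def2-TZVP//B3LYP-D3(BJ)/def2-SVP in the gas phase, in electronic energy, between the reactant and the product, each at its lowest located minimum. Set against B3LYP-D3(BJ)/def2-SVP, M06-2X/def2-TZVP//B3LYP-D3(BJ)/def2-SVP raises the barrier, counted from the reactant at its lowest located minimum, by 1.4 kcal/mol, both in electronic energy in the gas phase.

B: And the last one, PBE0-D3(BJ)/def2-TZVP?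

A: Here the saddle point stands at a 15.6 kcal/mol barrier at PBE0-D3(BJ)/def2-TZVP//B3LYP-D3(BJ)/def2-SVP in the gas phase, in electronic energy, above the reactant at its lowest located minimum. For the whole step there is a reaction energy of -46.7 kcal/mol at PBE0-D3(BJ)/def2-TZVP//B3LYP-D3(BJ)/def2-SVP in the gas phase, in electronic energy, between the reactant and the product, each at its lowest located minimum. Set against B3LYP-D3(BJ)/def2-SVP, PBE0-D3(BJ)/def2-TZVP//B3LYP-D3(BJ)/def2-SVP lowers the barrier, counted from the reactant at its lowest located minimum, by 1.3 kcal/mol, both in electronic energy in the gas phase.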